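Which bonds change in this step, and what does its barrier tell me about a further step of the same class?

Read the groups straight off the drawing: `C[S@@:9](=[O:2])[S:4][CH2:1]c1ncco1>>C[S:9][OH:2].c1coc([CH:1]=[S:4])n1`. As drawn, from left to right, this step is a syn elimination of a thiosulfinate over five centres, giving a thiocarbonyl compound and a sulfenic acid.

In the reactant, S9 carries a methyl group and the doubly bonded O2, and a single bond joins it to S4. S4 is bonded in turn to C1, a methylene carbon with H1 and one further hydrogen. C1 stands directly on the ring carbon between the nitrogen and the oxygen of an oxazole ring. The S4-S9 bond breaks. H1 passes from C1 to O2: the H1-C1 bond breaks and the H1-O2 bond forms. C1-S4 rises to a double bond, and S9-O2 drops to a single bond. At the saddle point, C1, S4, S9, O2 and H1 form a ring of five atoms. The sulfenic acid `C[S:9][OH:2]` has O2 between S9 and H1. In the thiocarbonyl compound `[S:4]=[CH:1]c1ncco1`, C1 carries the oxazole ring and one hydrogen.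

Every structure stays as optimised in the gas phase; a solvent model changes the energy alone; barriers are told in electronic energy, at B3LYP-D3(BJ)/def2-SVP; barriers are heights above the reactant at its lowest located minimum. For this step the calculation gives a barrier of 17.5 kcal/mol in the gas phase and of 16.0 kcal/mol in a conductor-like polarizable continuum model of acetonitrile; the shift with the change of medium is -1.5 kcal/mol. With 89 steps of this class counted, the shifts centre on a median of +0.9 kcal/mol, with eight of ten inside +0.1 kcal/mol to +1.5 kcal/mol; this step, itself counted, lies below that span. Should a further step of the class come up, the barrier in the gas phase plus 0.9 kcal/mol serves as the estimate of the one in the conductor-like model of acetonitrile; the margin on that is 0.8 kcal/mol (so far does the span reach from its median); the margin tells how well the one medium's barrier can stand in for the other's, nothing on the continuum model's accuracy; the margin of this class is larger than half of its median shift (0.8 kcal/mol against 0.9 kcal/mol): in eight of ten counted steps the barrier shifts the same way, by +0.1 kcal/mol at one end and +1.5 kcal/mol at the other. Carried out on this step, the rule gives 17.5 kcal/mol plus 0.9 kcal/mol, that is 18.4 kcal/mol, beside 16.0 kcal/mol computed in the conductor-like model of acetonitrile; the two lie 2.4 kcal/mol apart, outside the margin; without the 0.9 kcal/mol of the rule the gap is 1.5 kcal/mol, the smaller of the two: here the 0.9 kcal/mol takes the estimate further off. The def2-SVP basis is too small for the bonds of oxidised sulfur. With the geometries unchanged, a better level, ωB97M-V/def2-TZVP, gives this step a gas-phase barrier of 26.3 kcal/mol.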